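What does the barrier look like at two kinds of calculation when formic acid adds across the double bond of propene, and what should I allow for on a next step of this sort?

Let us read the groups off the drawing, `O[CH:1]=[O:7].C[CH:9]=[CH2:3]>>C[CH:9]1[O:7][CH:1](O)[CH2:3]1`: C1 of the acid bears a hydroxyl group and one hydrogen, its neighbour O7 bears only its double bond to C1, C9 of propene bears a methyl group and one hydrogen, and C3 bears two hydrogens. A carbon-carbon bond forms, a carbon-oxygen bond forms, a carbon-carbon double bond becomes a single bond and a carbon-oxygen double bond becomes a single bond: this pattern the step shares with the other members of its class, steps that start from two molecules, all from a public data set, all recomputed alike. The class takes in which changing bonds share an atom and leaves out all else in a structure; in size the members go up to 10 non-hydrogen atoms.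

The first molecule is formic acid, a carboxylic acid of one carbon; the second is propene, an alkene of three carbons whose double bond joins C9 to C3. Each molecule reacts through its double bond. The methylene end of propene bonds to the acid carbon: C3-C1 forms. The methyl-bearing end bonds to the carbonyl oxygen: C9-O7 forms. C9-C3 drops to a single bond, and C1-O7 drops to a single bond. At the saddle point the reacting atoms form a ring of four atoms. The product, `C[CH:9]1[CH2:3][CH:1](O)[O:7]1`, is an oxetane: in its new ring of four atoms, O7 bridges C1 and C9 and C3 stands as a methylene between them, with the hydroxyl group on C1 and the methyl group on C9.

Gas phase, electronic energies, barriers from the separated molecules; the geometries come from B3LYP-D3(BJ)/def2-SVP. This step's barrier is 55.3 kcal/mol at M06-2X/def2-TZVP and 54.1 kcal/mol at ωB97M-V/def2-TZVP: it moves by -1.2 kcal/mol. For that change the class's median is -1.5 kcal/mol over 193 steps computed alike; eight of ten lie between -2.3 kcal/mol and -0.9 kcal/mol; this step lies inside that span. For a next step of this class computed alike, add the class's median to its barrier at M06-2X/def2-TZVP and allow 0.8 kcal/mol either way for the barrier at ωB97M-V/def2-TZVP: the sum lay that near in eight of ten or more of the steps counted. This step itself: 55.3 kcal/mol at M06-2X/def2-TZVP against 54.1 kcal/mol at ωB97M-V/def2-TZVP, 1.2 kcal/mol apart; with the median added 53.8 kcal/mol, 0.3 kcal/mol apart: within the allowance. This step is one of the 193 steps counted.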